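In `CC(C)[C:5](=O)[C@:7]1(C)[CH:1]=[CH:6][CH:3]=[CH:4]1>>CC(C)[C:5](=O)[C@H:1]1[C:7](C)=[CH:4][CH:3]=[CH:6]1`, which bonds have to be made and broken, and what does each reacting atom bear on either side of the step?

C5-C1 has to be made and C5-C7 has to be broken. As drawn, from left to right, this step is a [1,5]-sigmatropic shift of an acyl group around a cyclopentadiene ring.

The reactant `CC(C)[C:5](=O)[C:7]1(C)[CH:1]=[CH:6][CH:3]=[CH:4]1` is a ketone. Its carbonyl carbon, C5, bears the oxygen, an isopropyl group and the ring carbon C7, and these three substituents make up its three single or double connections as drawn. C5 with its oxygen and its isopropyl group is the acyl group of this step. The ring has five carbons, in the drawn order C7, C1, C6, C3, C4, and C4 closes the ring onto C7. C7 carries four single bonds: to C5, to a methyl group, to C1 and to C4. It is the one ring atom that bears no hydrogen and has no ring double bond. C1, C6, C3 and C4 each bear one hydrogen, and the two ring double bonds are C1-C6 and C3-C4. C1 is a direct neighbour of C7, so the acyl group passes to the adjacent ring position, and the ring stays five-membered.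

The double bonds of the ring shift with it. C7-C4 rises to a double bond and C6-C3 rises to a double bond, while C1-C6 drops to a single bond and C3-C4 drops to a single bond. In the product `C[C:7]1=[CH:4][CH:3]=[CH:6][C@H:1]1[C:5](=O)C(C)C`, C1 bears its hydrogen and the acyl group on four single bonds, and C7 bears the methyl group and takes part in a ring double bond.

On geometries from B3LYP-D3(BJ)/def2-SVP throughout: electronic energies in the gas phase, with barriers from the reactant at its lowest located minimum. Between B3LYP-D3(BJ)/def2-SVP and B3LYP-D3(BJ)/def2-TZVP this step's barrier moves by +0.3 kcal/mol: from 18.4 kcal/mol to 18.7 kcal/mol. Eight of ten of the 60 steps of its class computed alike show a move between -0.4 kcal/mol and +1.1 kcal/mol, with a median of +0.3 kcal/mol: this step lies inside that span. The class's median move, +0.3 kcal/mol, is small: what counts on a next step of this class computed alike is the allowance: the barrier at B3LYP-D3(BJ)/def2-SVP with the median added came within 0.8 kcal/mol of the barrier at B3LYP-D3(BJ)/def2-TZVP in eight of ten or more of these steps. For this step too the sum came within the allowance: 18.7 kcal/mol, 0.0 kcal/mol from its barrier at B3LYP-D3(BJ)/def2-TZVP.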